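`CC(=O)[C:9]#[N+:7][O-:8].CC[CH:3]=[S:6]`

C9-S6 and O8-C3 are the two bonds to make, and the drawing shows where they go: `CC(=O)[C:9]#[N+:7][O-:8].CC[CH:3]=[S:6]>>CC[C@H:3]1[O:8][N:7]=[C:9](C(C)=O)[S:6]1`. As drawn, from left to right, this step is a 1,3-dipolar cycloaddition of a nitrile oxide to a thiocarbonyl group. On the left stands the nitrile oxide `CC(=O)[C:9]#[N+:7][O-:8]`, in which C9 is triple-bonded to N7, N7 carries the formal plus charge, and O8, bonded to N7, carries the formal minus charge. C9 also bears an acetyl group. The partner is propanethial `CC[CH:3]=[S:6]`, where C3 carries an ethyl group and one hydrogen and is double-bonded to S6. On the right stands one molecule, `CC[C@H:3]1[O:8][N:7]=[C:9](C(C)=O)[S:6]1`, with a ring of five atoms. The new bond C9-S6 joins the sulfur to the nitrile carbon, and the new bond O8-C3 joins the oxygen to the former thiocarbonyl carbon. No pair of atoms bonded on the left comes apart on the right. C9-N7, triple on the left, is a double bond in the ring, and S6-C3 drops to a single bond. The product carries no formal charges. C3 now holds four different substituents: ethyl, hydrogen, O8 and S6, and the drawing fixes its configuration. The comparison is of electronic energies in the gas phase; reaction energies are differences between the separate, relaxed molecules of the two sides; the geometries come from B3LYP-D3(BJ)/def2-SVP and stay the same at both levels. The reaction energy of this step is -45.6 kcal/mol at B3LYP-D3(BJ)/def2-SVP, -53.1 kcal/mol at ωB97M-V/def2-TZVP: the reaction energy shifts by -7.5 kcal/mol. Within the class, over 71 counted steps, the same change of level shifts the reaction energy by -7.5 kcal/mol in the median, by -9.4 kcal/mol to -6.5 kcal/mol in eight of ten; this step is among those counted and lies inside that span. As to a further step of the class, the estimate of the reaction energy at ωB97M-V/def2-TZVP is the value at B3LYP-D3(BJ)/def2-SVP less 7.5 kcal/mol, usually to within 1.9 kcal/mol (how far the span above reaches from its median); the margin is on the shift between the two levels alone, not on how accurate either level is. On this step -45.6 kcal/mol less 7.5 kcal/mol gives -53.1 kcal/mol, which is the value computed at ωB97M-V/def2-TZVP to the tenth.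

How often such an estimate holds was counted on some computed cases of the class; for further cases it may hold less often.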